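Look at the reaction as drawn, `F[C:6]F.Cc1ccc([C:2]#[C:3]C(F)(F)F)cc1>>Cc1ccc([C:2]2=[C:3](C(F)(F)F)[C:6]2(F)F)cc1`, and begin with what sits on the reacting atoms. C6 is the carbene carbon of `F[C:6]F`, difluorocarbene, and it carries two fluorine atoms and nothing else. C2 and C3 are the two ends of the triple bond in `Cc1ccc([C:2]#[C:3]C(F)(F)F)cc1`. What does each end carry? C2 bears a benzene ring, and that ring has a methyl group at the position para to C2. C3 bears a trifluoromethyl group, whose three fluorine atoms stand one carbon away from the reacting atom. Neither end has a hydrogen atom, and the two ends carry different groups.

As drawn, from left to right, this step is an addition of a singlet carbene to an alkyne (a cyclopropene forms).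

Now walk through the step with me. How many neighbours does C6 have at each end of the reaction? You count two in the carbene, both of them fluorine, and four in the product. Which bonds must form to get there? Two: C6-C2 and C6-C3. Both of them start at C6, and this one carbon ends up bonded to each of the alkyne carbons. C2, C3 and C6 are then joined to one another, so a ring closes.

What about the bond between the alkyne carbons? C2-C3 is drawn as a triple bond in the alkyne and as a double bond in the product, and it still joins the same two atoms. Does anything break? Nothing is drawn as breaking. Both fluorine atoms stay on C6, and in `Cc1ccc([C:2]2=[C:3](C(F)(F)F)[C:6]2(F)F)cc1` that carbon is a ring member carrying those two fluorine atoms. C2 keeps its benzene ring and C3 keeps its trifluoromethyl group, so each end of the ring double bond carries the group it carried in the alkyne. The methyl group stays where it was on the benzene ring, and no bond at it changes.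

Are the two new bonds alike as drawn? You can see that they are different: C6-C2 ends at the carbon with the benzene ring, and C6-C3 ends at the carbon with the trifluoromethyl group.

Counted from the complex of the two partners, the energies are electronic, at B3LYP-D3(BJ)/def2-SVP in the gas phase; how far a bond has come is measured by the share made of its change in Wiberg bond order from end to end of the path. 3.7 kcal/mol is the barrier, -54.6 kcal/mol the reaction energy. The saddle point has C6-C2 at 2.70 Å (bond order 0.18) and C6-C3 at 2.15 Å (bond order 0.27). 22%: so far, on the mean, the two forming bonds have come at the saddle point; over 207 steps of the class, computed alike, the median is 27%, and the middle eight tenths run from 20% to 36%: this step lies inside that span. Cut in two at their median reaction energy, -55.8 kcal/mol, these steps part so: the more downhill half has its saddle points at a median of 25%, the other half at 32%: in this class the bonds have come less far at the saddle points of the more downhill steps; this step is of the less downhill half. Three classes, computed alike and ordered by their median reaction energies, each with that median and, behind it, the median of how far the bonds have come at its saddle points: this step's own class, 207 steps: -55.8 kcal/mol, 27%; 106 steps of the kind a Wolff rearrangement: -23.2 kcal/mol, 40%; 51 steps of the kind a ring opening of an aziridine to an azomethine ylide: -1.2 kcal/mol, 58%. Eight of ten or more of the steps of this step's class keep within 9 points of its median; allow for as much on a next step of the class; less far the more downhill that next step is. At the more reliable ωB97M-V/def2-TZVP the median reaction energy for the Wolff rearrangement would be about -33 kcal/mol in place of -23.2 kcal/mol. At ωB97M-V/def2-TZVP the median reaction energy for the ring opening of an aziridine to an azomethine ylide would be about +7 kcal/mol in place of -1.2 kcal/mol, so over half of the steps counted for it are uphill, not downhill.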